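Student: What does "the barrier" mean for this step, and how high is it?

Tutor: Let us start with the drawing: `C[C:7]#[N+:9][CH2-:2].COc1ccccc1[C:8]#[C:3]C>>COc1ccccc1[C:8]1=[C:3](C)[C:7](C)=[N:9][CH2:2]1`. One partner is `[CH2-:2][N+:9]#[C:7]C`. Its C7 carries a methyl group and is triply bonded to N9, and N9 is joined to the methylene end C2, with a formal plus on N9 and a formal minus on C2. The other partner is `C[C:3]#[C:8]c1ccccc1OC`. There C8 carries the methoxyphenyl group, and C3 carries a methyl group. Two bonds form, C7-C3 and C2-C8. The product carries a five-membered ring.

As drawn, from left to right, this step is a 1,3-dipolar cycloaddition of a nitrile ylide to an alkyne.

Now look at it as the forecaster did, from the structures alone. The forecaster reasoned that the ylide should be a very reactive dipole. It expected an alkyne with only an aryl and a methyl group to be a weak acceptor. The aryl ring on C8 should help the carbon that bonds to C2. Bending the alkyne should cost some distortion energy. The forecaster reasoned that two high-energy pi bonds should give way to two carbon-carbon sigma bonds. It expected the step to release energy on that account.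

We need one convention for all that comes: unless something else is named, an energy here is an electronic energy at ωB97M-V/def2-TZVP on geometries from B3LYP-D3(BJ)/def2-SVP in the gas phase, and a barrier is counted from the separated molecules. On that footing the calculation gives a barrier of 9.4 kcal/mol in electronic energy above the separated molecules at ωB97M-V/def2-TZVP//B3LYP-D3(BJ)/def2-SVP in the gas phase. The blind forecast of 10.0 kcal/mol for the barrier in electronic energy above the separated molecules at ωB97M-V/def2-TZVP//B3LYP-D3(BJ)/def2-SVP in the gas phase came out 0.6 kcal/mol too high, which counts as a hit.

That is only the bare electronic energy, so let us walk through the other kinds. Zero-point energy brings a barrier of 10.2 kcal/mol in electronic energy with zero-point energy above the separated molecules at ωB97M-V/def2-TZVP//B3LYP-D3(BJ)/def2-SVP in the gas phase. Enthalpy comes out as a barrier of 9.9 kcal/mol in enthalpy above the separated molecules at ωB97M-V/def2-TZVP//B3LYP-D3(BJ)/def2-SVP in the gas phase. Free energy comes next, with a barrier of 23.0 kcal/mol in free energy (harmonic, 1 atm) above the separated molecules at ωB97M-V/def2-TZVP//B3LYP-D3(BJ)/def2-SVP in the gas phase. A different treatment of the low modes gives a barrier of 23.4 kcal/mol in free energy (low modes after Grimme, 1 atm) above the separated molecules at ωB97M-V/def2-TZVP//B3LYP-D3(BJ)/def2-SVP in the gas phase.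

The standard state of a free energy for a dissolved substance is the reference concentration, taken as molar, at which each species counts, in place of a reference pressure. Changing the standard state then gives a barrier of 21.6 kcal/mol in free energy (low modes after Grimme, 1 M) above the separated molecules at ωB97M-V/def2-TZVP//B3LYP-D3(BJ)/def2-SVP in the gas phase. The harmonic counterpart is a barrier of 21.1 kcal/mol in free energy (harmonic, 1 M) above the separated molecules at ωB97M-V/def2-TZVP//B3LYP-D3(BJ)/def2-SVP in the gas phase.

So far each barrier has started from the separated molecules. The two partners also form a complex at the reactant end of the path, and that minimum is a second starting point. From there the calculation finds a barrier of 15.7 kcal/mol in electronic energy above the complex of the two partners at ωB97M-V/def2-TZVP//B3LYP-D3(BJ)/def2-SVP in the gas phase. The free-energy count from the same minimum comes to a barrier of 16.6 kcal/mol in free energy (low modes after Grimme, 1 M) above the complex of the two partners at ωB97M-V/def2-TZVP//B3LYP-D3(BJ)/def2-SVP in the gas phase.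

The distance between the two starting points deserves its own look. Counted from the complex of the two partners the barrier in electronic energy at B3LYP-D3(BJ)/def2-SVP in the gas phase is 8.4 kcal/mol higher than counted from the separated molecules. The depth of the complex is no sharp number here: in a double-zeta basis close partners borrow each other's basis functions, and that lowers both the complex and the transition state by a few kcal/mol against the separated molecules.

Now to where the step leads. The step ends with a -95.4 kcal/mol reaction energy in electronic energy between the separate, relaxed molecules of the two sides at ωB97M-V/def2-TZVP//B3LYP-D3(BJ)/def2-SVP in the gas phase. The path has a -89.1 kcal/mol reaction energy in electronic energy between the minima at the two ends of the path at ωB97M-V/def2-TZVP//B3LYP-D3(BJ)/def2-SVP in the gas phase. The geometry method has a -82.8 kcal/mol reaction energy in electronic energy between the minima at the two ends of the path at B3LYP-D3(BJ)/def2-SVP in the gas phase. The blind forecast of -76.0 kcal/mol for the reaction energy in electronic energy between the separate, relaxed molecules of the two sides at ωB97M-V/def2-TZVP//B3LYP-D3(BJ)/def2-SVP in the gas phase came out 19.4 kcal/mol too high.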